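As drawn, the reactant `C[O:1][C:3](O)(O)[CH:6](O)[OH:9]` has two neighbouring carbons that both carry oxygen. C3 bears the methoxy oxygen O1 and two further hydroxyl groups. C6 bears one hydrogen, the hydroxyl oxygen O9 and a second hydroxyl group. In the product `C[O:1][C@@H:6](O)[C:3](O)(O)[OH:9]` the methoxy group stands on C6, and C3 carries three hydroxyl groups. The labelled equation `C[O:1][C:3](O)(O)[CH:6](O)[OH:9]>>C[O:1][C@@H:6](O)[C:3](O)(O)[OH:9]` shows what this requires. C3-O1 breaks and C6-O9 breaks, while C3-O9 forms and C6-O1 forms. The two oxygens thus trade places across the bond that joins C3 and C6, and the reacting atoms form a ring of four atoms at the transition state.

From the structures alone, a forecaster expected such a double migration to be costly. It reasoned that two carbon-oxygen bonds would be stretched at once and that the bridging oxygens would be forced into unfavourable geometries. The forecaster thought that the oxygen substituents on C3 and C6 could support developing positive charge, and that this should soften the cost. The forecaster argued that the absence of a surrounding medium would leave charge separation unsupported, so the barrier should remain that of a donor-softened exchange of this type. On the sequence, the forecaster judged C3 to be the carbon that could carry positive charge more readily. It reasoned that O9 should therefore be attaching to C3 while C6 would still keep its bond to O9. The forecaster pictured bond breaking and bond making in like measure at the saddle point, so the transition state should lie near the middle. The forecaster inferred that the uneven timing would give the path two stages through its one transition state.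

Two conventions are needed for following the path. For the energies, what follows is electronic energy at B3LYP-D3(BJ)/def2-SVP in the gas phase wherever nothing else is named, with each barrier counted from the minimum at the reactant end of the path. For the bonds, by bond order is meant the Wiberg bond order in the IAO basis.

At the reactant end of the path the thing to look at is the state of the four changing bonds, in particular the two that C3 and C6 bring with them. There, 1% into the stretch of the path in which the bonds change, the electronic energy at B3LYP-D3(BJ)/def2-SVP in the gas phase stands at 12.5 kcal/mol above the minimum at the reactant end of the path; C3-O9 is 2.46 Å long (bond order 0.04), C6-O1 is 2.37 Å long (0.02), C3-O1 is 1.61 Å long (0.74), C6-O9 is 1.39 Å long (0.99).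

What, then, is the sequence among the four bonds? In the calculation, along the path C3-O9 lags behind C3-O1. The same relation appears at the other carbon, where along the path C6-O9 lags behind C3-O1. Regarding the pair of bonds to O9, the blind forecast that C3-O9 would change before C6-O9 along the path stays open: the calculation does not settle it.

The position of the saddle point is the next matter. The transition state comes at 69% of the stretch of the path in which the bonds change. The blind forecast that the transition state would be central holds: judged by how far the bond changes have come, the transition state is central. As to the shape of the profile, the forecast that the path would run in two stages does not hold: the path has a single stage.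

At the top of the path the calculation finds a barrier of 74.6 kcal/mol in electronic energy above the minimum at the reactant end of the path at B3LYP-D3(BJ)/def2-SVP in the gas phase. A single-point evaluation on the same geometries yields a barrier of 79.0 kcal/mol in electronic energy above the minimum at the reactant end of the path at ωB97M-V/def2-TZVP//B3LYP-D3(BJ)/def2-SVP in the gas phase. For the height, the blind forecast of 52.0 kcal/mol for the barrier in electronic energy above the minimum at the reactant end of the path at B3LYP-D3(BJ)/def2-SVP in the gas phase was 22.6 kcal/mol too low.

What remains is the product end, where the bonds of O9 to C3 and of O1 to C6 are the ones to inspect, alongside the two distances left by the departed bonds. Here, 99% into the stretch of the path in which the bonds change, the electronic energy at B3LYP-D3(BJ)/def2-SVP in the gas phase stands at 20.4 kcal/mol above the minimum at the reactant end of the path; C3-O9 is 1.60 Å long (bond order 0.79), C6-O1 is 1.45 Å long (0.92), C3-O1 is 2.46 Å long (0.02), C6-O9 is 2.21 Å long (0.04).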